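`Clc1ccccc1[C:5]#[N+:8][O-:3].C[C:7]#[C:4]CO`

Every member starts from the same nitrile oxide, `[O-:3][N+:8]#[C:5]c1ccccc1Cl`, whose carbon C5 carries a phenyl ring with a chlorine in the ortho position; C5 is bonded to N8, and N8 to the oxygen O3. The partner is an alkyne with a methyl group on C7 and the varied group on C4. For the hydroxymethyl member the change is drawn as `Clc1ccccc1[C:5]#[N+:8][O-:3].C[C:7]#[C:4]CO>>C[c:7]1[c:5](-c2ccccc2Cl)[n:8][o:3][c:4]1CO`. Two bonds form, C5-C7 and O3-C4, and at the transition state the reacting atoms form a ring of five atoms. The methyl group on C7 and the chlorinated ring on C5 stay the same throughout. What differs sits directly on C4, the carbon that receives O3. The hydroxymethyl and trifluoromethyl members attach through a carbon atom, the methoxy member through an oxygen atom, the methylthio member through a sulfur atom, and the bromo member through bromine itself.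

From the structures, the forecaster reasoned that the barrier would depend on how well the group on C4 would polarize the triple bond in the sense that the new bonds demand. The trifluoromethyl group was thought to pull electron density out of the triple bond and make C4 the electrophilic end (probably a mistake, since with this group that end is normally the far carbon, C7), and on that premise it should have the lowest barrier. The forecaster judged that the methoxy group would come next, by strong donation that would leave C4 electron poor. Bromine should sit in the middle, by an inductive pull in the same sense. The forecaster argued that the methylthio group would donate less cleanly than the methoxy group and would fall behind bromo. The forecaster thought that the hydroxymethyl group would behave like a second alkyl group and leave the alkyne least activated, with the highest barrier of all.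

Now the calculation. Here the level is ωB97M-V/def2-TZVP//B3LYP-D3(BJ)/def2-SVP in the gas phase, energies are told in electronic energy and a barrier is measured from the separated molecules, save where something else is named. The blind forecast that the barriers would rise in the order the trifluoromethyl member, the methoxy member, the bromo member, the methylthio member and the hydroxymethyl member does not hold: in rising order of the barrier in electronic energy above the separated molecules at ωB97M-V/def2-TZVP//B3LYP-D3(BJ)/def2-SVP in the gas phase: the hydroxymethyl member, 13.1 kcal/mol; the methoxy member, 14.8 kcal/mol, and the trifluoromethyl member, 14.8 kcal/mol, about the same; the methylthio member, 16.5 kcal/mol, and the bromo member, 17.3 kcal/mol, about the same. In the calculation the spread across the members is a range of 4.2 kcal/mol between the lowest and the highest value of the barrier in electronic energy above the separated molecules at ωB97M-V/def2-TZVP//B3LYP-D3(BJ)/def2-SVP in the gas phase in the series. The companion figure is a range of 5.5 kcal/mol between the lowest and the highest value of the barrier in electronic energy above the separated molecules at B3LYP-D3(BJ)/def2-SVP in the gas phase in the series.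

Now the reaction energies, as the calculation has them: in rising order of the reaction energy in electronic energy between the separate, relaxed molecules of the two sides at ωB97M-V/def2-TZVP//B3LYP-D3(BJ)/def2-SVP in the gas phase: the methoxy member, -92.9 kcal/mol; the bromo member, -84.9 kcal/mol; the hydroxymethyl member, -82.4 kcal/mol, and the methylthio member, -81.7 kcal/mol, and the trifluoromethyl member, -81.4 kcal/mol, about the same. Does the reaction energy go along with the barrier here?

Among the five members, in three of the five pairs that differ in both, the lower barrier in electronic energy above the separated molecules at ωB97M-V/def2-TZVP//B3LYP-D3(BJ)/def2-SVP in the gas phase goes with the higher reaction energy between the separate, relaxed molecules of the two sides, in the other two with the lower: the two do not go one way together; in three further pairs the barrier differs though the reaction energy does not.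

Attention moves to the O3-C4 distance at the transition state. In rising order of the length of O3-C4 at the transition state: the trifluoromethyl member, 2.23 Å; the bromo member, 2.30 Å; the hydroxymethyl member, 2.38 Å; the methoxy member, 2.49 Å; the methylthio member, 2.53 Å. Does the O3-C4 distance go along with the barrier here?

Among the five members, in five of the eight pairs that differ in both, the lower barrier in electronic energy above the separated molecules at ωB97M-V/def2-TZVP//B3LYP-D3(BJ)/def2-SVP in the gas phase goes with the shorter O3-C4 distance at the transition state, in the other three with the longer: the two do not go one way together.

Now the C5-C7 distances. The optimised structures have a C5-C7 distance of 2.19 Å at the transition state of the methylthio member, a C5-C7 distance of 2.20 Å at the transition state of the hydroxymethyl member and a C5-C7 distance of 2.23 Å at the transition state of the methoxy member. The remaining two members have a C5-C7 distance of 2.26 Å at the transition state of the trifluoromethyl member and a C5-C7 distance of 2.27 Å at the transition state of the bromo member. And the C5-C7 distance, does it go along with the barrier?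

Among the five members, in three of the five pairs that differ in both, the lower barrier in electronic energy above the separated molecules at ωB97M-V/def2-TZVP//B3LYP-D3(BJ)/def2-SVP in the gas phase goes with the shorter C5-C7 distance at the transition state, in the other two with the longer: the two do not go one way together; in three further pairs the barrier differs though that distance does not.

The next quantity is how far each new bond has come. The bond orders are of Wiberg's kind, in the IAO basis, at B3LYP-D3(BJ)/def2-SVP. In the calculation, the transition state is early in all five members. The change can be followed member by member. C5-C7 has made 23% of its change in bond order at the transition state of the hydroxymethyl member, and O3-C4 has made 16% of its change in bond order. Among the members attached through a heteroatom with a further group on it, C5-C7 has made 21% of its change in bond order at the transition state of the methoxy member, and O3-C4 has made 13% of its change in bond order. Likewise, C5-C7 has made 23% of its change in bond order at the transition state of the methylthio member, and O3-C4 has made 14% of its change in bond order. Two members remain. C5-C7 has made 20% of its change in bond order at the transition state of the bromo member, and O3-C4 has made 17% of its change in bond order. At the transition state of the bromo member, C5-C7 and O3-C4 are about equally far along. C5-C7 has made 21% of its change in bond order at the transition state of the trifluoromethyl member, and O3-C4 has made 19% of its change in bond order. At the transition state of the trifluoromethyl member, C5-C7 and O3-C4 are about equally far along.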